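Notes to self on this step, structures before anything else. The enol is `C=[CH:4]O`: C4 carries a hydroxy group, the hydrogen H4, and a double bond to a terminal methylene. The partner is `O=[C:3]=[N:2]O`: C3 sits between a doubly bonded oxygen and the doubly bonded N2, and N2 bears a hydroxy group of its own. The product is `C=[C:4](O)[C:3](=O)[NH:2]O`. Reading one side against the other: C3-C4 forms, N2-H4 forms, C4-H4 breaks, and N2-C3 drops to a single bond. The reacting atoms C4, H4, N2 and C3 form a ring of four atoms at the transition state.

What would one expect from the drawing alone? The forecaster reasoned that a ring this small, with a hydrogen at one corner, should give poor overlap. It reasoned further that the bond from C4 to H4 should be a strong and unpolarized one, not an acidic one. The forecaster thought of C3 as strongly electrophilic, flanked by two heteroatoms. It thought the enol would be nucleophilic mainly at the methylene end, so that C4 should be a poor partner for C3. From this mismatch the forecaster expected an expensive step, as costly as four-center additions of unactivated hydrogens would usually be. On the sequence, the forecaster argued that the carbon-carbon contact should develop ahead of the hydrogen transfer because C3 would be so eager for a nucleophile. It pictured H4 leaving C4 only once that contact would be partly made. The forecaster concluded that the saddle point should come late, and that the path would run in two stages through one saddle.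

Now along the path. Conventions, once: what follows is electronic energy at B3LYP-D3(BJ)/def2-SVP in the gas phase wherever nothing else is named, with each barrier counted from the complex of the two partners. Also, the bond orders are of Wiberg's kind, in the IAO basis and the charges are IAO charges.

The place I want to look at on the way up is where the two carbons and the hydrogen stand partway through the stretch. In the calculation, 49% into the stretch of the path in which the bonds change, the electronic energy at B3LYP-D3(BJ)/def2-SVP in the gas phase stands at 45.8 kcal/mol above the complex of the two partners; C3-C4 is 1.92 Å long (bond order 0.34), N2-H4 is 1.60 Å long (0.13), C4-H4 is 1.13 Å long (0.69).

Where is the top? Here the transition state lies at 63% of the stretch of the path in which the bonds change. The climb comes out as a barrier of 49.4 kcal/mol in electronic energy above the complex of the two partners at B3LYP-D3(BJ)/def2-SVP in the gas phase. A single-point check on the same geometry yields a barrier of 52.1 kcal/mol in electronic energy above the complex of the two partners at ωB97M-V/def2-TZVP//B3LYP-D3(BJ)/def2-SVP in the gas phase. On the height: the blind forecast of 42.0 kcal/mol for the barrier in electronic energy above the complex of the two partners at B3LYP-D3(BJ)/def2-SVP in the gas phase lies 7.4 kcal/mol under the calculated value.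

As for where the saddle sits among the bond changes, the blind forecast that the transition state would be late does not hold: judged by how far the bond changes have come, the transition state is central.

Next thing to check is where H4 stands past the top, between C4 and N2. On the product side, 75% into the stretch of the path in which the bonds change, the electronic energy at B3LYP-D3(BJ)/def2-SVP in the gas phase stands at 37.3 kcal/mol above the complex of the two partners; C3-C4 is 1.76 Å long (bond order 0.67), N2-H4 is 1.19 Å long (0.65), C4-H4 is 1.59 Å long (0.17).

Do the bonds change one after the other? The halfway marks are what the calculation offers: C3-C4 is half changed at 60% of the stretch of the path in which the bonds change, C4-H4 is half changed at 64% of that stretch, and N2-H4 is half changed at 68% of that stretch. Concerning the sequence, the blind forecast that C3-C4 would change before N2-H4 along the path has the numbers leaning in its favor: they put C3-C4 ahead, though not by enough on every measure for a firm call.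

The forecast that the path would run in two stages does not hold: the path has a single stage.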